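In `CC[C:1]#[N+:5][CH2-:4].C/[N:7]=[CH:3]/CC(F)(F)F>>CC[C:1]1=[N:5][CH2:4][N:7](C)[C@@H:3]1CC(F)(F)F` the bonds that have to be made are C1-C3 and C4-N7. The step drawn here, read from left to right, is a 1,3-dipolar cycloaddition of a nitrile ylide to an imine. The ylide `[CH2-:4][N+:5]#[C:1]CC` is a chain of three atoms: C1, N5 and C4. C1 carries an ethyl group and is triple-bonded to N5, which bears the formal positive charge. N5 is joined to C4, a methylene end with the formal negative charge. The imine `C/[N:7]=[CH:3]/CC(F)(F)F` has a double bond between C3 and N7. N7 carries a methyl group, and C3 carries one hydrogen and a trifluoroethyl group, which is a methylene with a trifluoromethyl group on it. C3-N7 drops to a single bond. The product `CC[C:1]1=[N:5][CH2:4][N:7](C)[C@@H:3]1CC(F)(F)F` has a new five-membered ring and no formal charges. In it C1 has a double bond to N5, C4 is a methylene between N5 and N7, N7 is a tertiary amine nitrogen, and C3 is a stereocentre, drawn with one fixed configuration. Gas phase, electronic energies, barriers from the separated molecules; the geometries come from B3LYP-D3(BJ)/def2-SVP. Between M06-2X/def2-TZVP and ωB97M-V/def2-TZVP this step's barrier moves by -0.7 kcal/mol: from 5.5 kcal/mol to 4.8 kcal/mol. Of its class 30 steps are computed alike: for them that move has a median of -0.4 kcal/mol, and eight of ten lie between -0.7 kcal/mol and -0.1 kcal/mol: this step lies at the lower edge of that span. Take the barrier at M06-2X/def2-TZVP of a next step computed alike and add the median of its class; the barrier at ωB97M-V/def2-TZVP should lie within 0.3 kcal/mol of that: the sum lay that near in eight of ten or more of the steps counted. 0.7 kcal/mol is this step's miss with nothing added, 0.3 kcal/mol its miss with the median added (5.5 kcal/mol gives 5.1 kcal/mol, against 4.8 kcal/mol at ωB97M-V/def2-TZVP); the second is within the allowance. This step is one of the 30 steps counted.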